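Read the step with me as it is drawn: `Br[c:4]1[cH:9][cH:8]o[cH:2]1.FC[CH:3]=[O:5]>>FC[C@H:3]1[C@@H:2]2O[C@@H:8]([CH:9]=[C:4]2Br)[O:5]1`. On seeing these structures the forecaster thought that the five-membered ring would serve as the four-carbon diene with C2 and C8 as its ends, and that the aldehyde's carbon-oxygen double bond would be the two-atom partner.

The step drawn here, read from left to right, is a hetero-Diels-Alder reaction of a diene with a heterodienophile.

Partner A is `Br[c:4]1[cH:9][cH:8]o[cH:2]1`, which bears C2, C4, C8 and C9, and partner B is `[O:5]=[CH:3]CF`, which bears C3 and O5.

Now read the bonds off the drawing. Two new bonds must close: C2-C3 and C8-O5. C3-O5 drops to a single bond. C4-C9 rises to a double bond, while C2-C4 and C9-C8 each drop to a single bond. The bromine stands on C4, right next to C2.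

How hard did the forecaster think this step would be? It reasoned that the ring would give up its aromatic stabilisation. It judged that a carbonyl group would be a reluctant partner for a neutral diene. The forecaster argued that the product would lie close to the separated molecules or above them. It concluded that both points would push the barrier up and would move the transition state toward the product side, so that a late saddle point should result. The bromine should withdraw electron density from the diene and should slow the reaction further. The fluoromethyl group should make the carbonyl carbon more electrophilic, but it would help too little to offset the lost stabilisation.

And the two forming bonds? The forecaster expected them to be quite unequal. It reasoned that C2 would stand at a short distance from the electrophilic carbon C3, near a normal forming carbon-carbon distance. It thought that the oxygen would be the less reactive end and that C8-O5 would stay well extended.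

So what does the calculation give? The path runs in one stage, and the saddle point carries a single imaginary frequency of 495i cm-1. The transition state on this path is endo, and the reacting atoms form a ring of six atoms there.

Take the carbon-carbon bond. The optimised structure has C2-C3 measuring 1.86 Å at the transition state. The forecast of 2.05 Å for C2-C3 came out 0.19 Å too long. At the other end of the path you find C2-C3 measuring 1.57 Å at the product end of the path.

Now turn to the carbon-oxygen bond, where you read C8-O5 measuring 2.02 Å at the transition state. The forecast of 2.40 Å for C8-O5 came out 0.38 Å too long. With the ring closed, you have C8-O5 measuring 1.45 Å at the product end of the path.

How high is the climb? For the energies, the setting, unless another is named: electronic energy, ωB97M-V/def2-TZVP//B3LYP-D3(BJ)/def2-SVP, the gas phase, with a barrier measured from the separated molecules. To reach their saddle-point shapes both partners pay in distortion, and the electronic distortion energy of partner A at B3LYP-D3(BJ)/def2-SVP in the gas phase, 28.5 kcal/mol, is larger than that of partner B, 19.3 kcal/mol. Against that stands an electronic interaction energy of -30.2 kcal/mol between the two distorted partners at the transition state at B3LYP-D3(BJ)/def2-SVP in the gas phase. The 28.5 kcal/mol of electronic energy to distort partner A, the 19.3 kcal/mol of electronic energy to distort partner B and the electronic interaction energy of -30.2 kcal/mol between them add up to the barrier of 17.6 kcal/mol in electronic energy above the separated molecules at B3LYP-D3(BJ)/def2-SVP in the gas phase. The climb then comes out as a 20.3 kcal/mol barrier at ωB97M-V/def2-TZVP//B3LYP-D3(BJ)/def2-SVP in the gas phase, in electronic energy, above the separated molecules. The blind forecast of 30.0 kcal/mol for the barrier in electronic energy above the separated molecules at ωB97M-V/def2-TZVP//B3LYP-D3(BJ)/def2-SVP in the gas phase came out 9.7 kcal/mol too high.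

And the two sides of the reaction? Between them the calculation places a -2.7 kcal/mol reaction energy at ωB97M-V/def2-TZVP//B3LYP-D3(BJ)/def2-SVP in the gas phase, in electronic energy, between the separate, relaxed molecules of the two sides.

What do the electrons do at the saddle point? For this part, bond orders are Wiberg bond orders in the IAO basis and charges are IAO charges, at B3LYP-D3(BJ)/def2-SVP. Which pair of frontier orbitals stands closer? The gap from the HOMO of partner A to the LUMO of partner B at B3LYP-D3(BJ)/def2-SVP, 5.2 eV, is smaller than the gap from the HOMO of partner B to the LUMO of partner A at B3LYP-D3(BJ)/def2-SVP, 7.3 eV. In the computed structure, partner A has given up 0.29 e of charge at the transition state, and partner B has taken up 0.29 e of charge at the transition state.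

The new bonds show a bond order of 0.59 for C2-C3 at the transition state and a bond order of 0.36 for C8-O5. Elsewhere among the reacting atoms you read a bond order of 1.56 for C4-C9 and a bond order of 1.34 for C3-O5.

How far have the forming bonds come? C2-C3 stands at 63% of its change in bond order, and C8-O5 stands at 39% of its change in bond order. The two forming bonds have made 51% of their change in bond order on average. The blind forecast that the transition state would be late does not hold: the saddle point is central.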